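The groups at the reacting atoms are the place to start: a trifluoromethyl group on one molecule, and a methyl ester and a methylthio group on a single carbon of the other: `FC(F)(F)[C:7]#[N+:5][O-:9].COC(=O)[C:3](SC)=[CH2:8]>>COC(=O)[C@@:3]1(SC)[O:9][N:5]=[C:7](C(F)(F)F)[CH2:8]1`. The step drawn here, read from left to right, is a 1,3-dipolar cycloaddition of a nitrile oxide to an alkene.

In the nitrile oxide `[O-:9][N+:5]#[C:7]C(F)(F)F`, C7 carries the trifluoromethyl group and is triple-bonded to N5. N5 has a formal plus charge and carries O9, which has a formal minus charge. The three-atom unit of C7, N5 and O9 has one substituent in all, the trifluoromethyl group on C7.

In the alkene `[CH2:8]=[C:3](SC)C(=O)OC`, the double bond runs between C3 and C8. C8 is a methylene end with two hydrogens. C3 has no hydrogen and carries two substituents: the methyl ester, attached through its carbonyl carbon, and the methylthio group, attached through sulfur. One alkene carbon therefore bears both groups of this molecule, and the other bears neither.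

The labels show how the ends pair up. The methylene end C8 is joined to C7, and the substituted end C3 is joined to O9. Two bonds form, C7-C8 and O9-C3. C8-C3 drops to a single bond, and C7-N5, triple on the left, is a double bond on the right.

The product is neutral as drawn and holds a new five-membered ring with oxygen and nitrogen side by side. C3 now bears O9, C8, the ester and the methylthio group, and it is drawn as a stereocentre. C7 bears the trifluoromethyl group, C8 and a double bond to N5.

Geometries from B3LYP-D3(BJ)/def2-SVP; on them electronic energies in the gas phase, barriers from the complex of the two partners. From the separated molecules this step's barrier at B3LYP-D3(BJ)/def2-SVP reads 1.7 kcal/mol; they first bind to a complex 8.9 kcal/mol below them, and from that complex the barriers here are counted. Keep basis-set superposition in mind: with a double-zeta basis, partners that sit close use each other's basis functions, so the complex and the saddle point both come out a few kcal/mol too low relative to the separated molecules. This step's barrier reads 10.6 kcal/mol at B3LYP-D3(BJ)/def2-SVP and 14.7 kcal/mol at ωB97M-V/def2-TZVP, a move by +4.1 kcal/mol. Eight of ten of the 1,474 steps of its class computed alike show a move between +1.7 kcal/mol and +3.5 kcal/mol, with a median of +2.7 kcal/mol: this step lies over the upper end of that span. What to allow for on a next step of this class computed alike: 1.0 kcal/mol around the barrier at B3LYP-D3(BJ)/def2-SVP with the class's median added, as in eight of ten or more of these steps. For this step the sum did not come within the allowance: 13.3 kcal/mol, 1.4 kcal/mol from its barrier at ωB97M-V/def2-TZVP; with nothing added the two barriers lie 4.1 kcal/mol apart; this step is one of the 1,474 steps counted.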